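The structures of `CC[S:4]([CH2:5][CH3:9])=[N:3]S(=O)(=O)CC(=O)OC>>[CH2:9]=[CH2:5].CC[S:4][NH:3]S(=O)(=O)CC(=O)OC` put two ethyl groups and a doubly bonded N3 on S4, and a sulfonyl group on N3. As drawn, from left to right, this step is a syn elimination of a sulfilimine over five centres, the nitrogen taking the beta hydrogen, giving an alkene and a sulfenamide. The sulfonyl sulfur also carries two oxo groups and a methylene group, and that methylene group bears a methyl ester. In one of the two ethyl groups, C5 is the methylene carbon bound to S4 and C9 is the methyl carbon, with H9 among its three hydrogens. N3 carries no hydrogen in the reactant. Two molecules stand on the product side. One is the alkene `[CH2:9]=[CH2:5]`, whose two carbons, C9 and C5, each carry two hydrogens. The other is the sulfenamide `CC[S:4][NH:3]S(=O)(=O)CC(=O)OC`, in which S4 bears the remaining ethyl group and N3, and N3 bears the former H9 and the sulfonyl group. The new bond to hydrogen is H9-N3. H9-C9 breaks, and C5-S4 breaks as well. C9-C5, drawn single in the reactant, rises to a double bond. The sulfur-nitrogen bond is drawn double in the reactant and single in the sulfenamide. The geometries come from B3LYP-D3(BJ)/def2-SVP and stay the same at both levels; a reaction energy is the difference between the separate, relaxed molecules of the two sides; electronic energies in the gas phase are used throughout. This step's reaction energy is -5.0 kcal/mol at B3LYP/def2-SVP and 2.2 kcal/mol at B3LYP-D3(BJ)/def2-SVP; that is a shift of +7.2 kcal/mol; so the reaction energy changes sign with the level. Among the 95 steps counted for this class, the median shift is +6.2 kcal/mol and eight of ten fall between +5.5 kcal/mol and +9.0 kcal/mol; among those counted, this step lies inside that span. For a further step of this class, the reaction energy at B3LYP-D3(BJ)/def2-SVP is estimated as the one at B3LYP/def2-SVP plus 6.2 kcal/mol, give or take 2.8 kcal/mol (how far that span reaches from its median); that margin is on the change of level alone. This step by the rule: -5.0 kcal/mol plus 6.2 kcal/mol comes to 1.2 kcal/mol; the calculation at B3LYP-D3(BJ)/def2-SVP has 2.2 kcal/mol; the two values lie 1.0 kcal/mol apart, inside the margin; taken over unchanged, the value at B3LYP/def2-SVP would lie 7.2 kcal/mol from the one at B3LYP-D3(BJ)/def2-SVP.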